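How high is the barrier of this step, and how long are its two changing bonds at the transition state?

Let us take it patiently, beginning with what the forecaster had in hand. The forecaster could see the structures, the bonds that change, the level, the medium and what was asked; it could see no number of the calculation. Here is the step as drawn: `OC(=O)[C@H](CC(N)=O)NC(=O)CN(c1n[c:4](nc2[nH]cnc21)[Cl:3])C1CC1.[NH:7]1CCCC1>>N(C(CN(c1c2c(n[c:4](n1)[NH+:7]1CCCC1)[nH]cn2)C1CC1)=O)[C@@H](CC(=O)N)C(=O)O.[Cl-:3]`.

In kind, the step is an attack by a neutral amine at a heteroaryl carbon that carries chlorine.

Read the two sides. On the left, C4 is a ring carbon that bears Cl3, and N7 is the ring nitrogen of the pyrrolidine, with its hydrogen. On the right, C4-N7 is a new bond, C4-Cl3 is lost, N7 keeps its hydrogen and carries a positive charge, and Cl3 is a chloride anion. Two neutral reactants give a cation and an anion.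

The forecaster reasoned that the two ring nitrogens flanking C4 would activate that carbon by taking up negative charge. It reasoned that the amino substituent on a nearby ring carbon and the imidazole ring would donate into the ring, and that C4 would then be a less eager electrophile. It judged chlorine to be a moderate leaving group. The forecaster argued that separating charge in the gas phase would be the main cost of the step. It expected that cost to dominate the barrier. The forecaster pictured the highest point with the new bond largely made and the chloride leaving. The forecaster expected C4-N7 to stand longer than a normal bond there, and it expected C4-Cl3 to be stretched well past its usual length.

Now we turn to the calculation.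

Behind both energies and geometries stands OrbMol v2 (a neural network potential). For the energies, numbers mean gas-phase free energy (298 K, 1 atm, low modes after Grimme), measured from the partners' complex.

This step has a 19.4 kcal/mol barrier. The blind guess of 35.0 kcal/mol for the barrier ended up 15.6 kcal/mol too high. The overall step comes with a reaction energy of -23.9 kcal/mol between the minima at either end, the products staying together as an ion pair. One arrangement and conformer of the partners was followed, and a lower one may exist.

How far have the two bonds changed at the top? Bond orders (Wiberg) and charges were taken from GFN2-xTB. The saddle point carries C4-N7 with a bond order of 0.53 at the transition state and C4-Cl3 with a bond order of 0.81.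

Next come the lengths, beginning with the new bond. On the product side the structure has C4-N7 measuring 1.45 Å at the path's end, and the saddle point has C4-N7 at 1.78 Å in the transition structure. The forecast of 1.70 Å for C4-N7 came out 0.08 Å too short.

The carbon-chlorine bond comes last. On the reactant side the structure has a C4-Cl3 separation of 1.74 Å at the path's start, and the saddle point has a C4-Cl3 length of 1.87 Å in the transition structure. The forecast of 2.25 Å for C4-Cl3 proved 0.38 Å too long. The potential imitates ωB97M-V/def2-TZVPD. A correction fitted to DFT on steps of this kind lowered the energy of the saddle point by three tenths of a kcal/mol.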